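`C/[N+:4]([O-:2])=[CH:7]/c1cccc(Cl)c1.C1[CH:1]=[CH:9]1>>C[N:4]1[O:2][C@H:9]2C[C@H:1]2[C@@H:7]1c1cccc(Cl)c1`

`C/[N+:4]([O-:2])=[CH:7]/c1ccccc1F.C1[CH:1]=[CH:9]1>>C[N:4]1[O:2][C@@H:9]2C[C@@H:1]2[C@H:7]1c1ccccc1F`

The pair shown is made of two reactions of a single class: from left to right as drawn, a 1,3-dipolar cycloaddition of a nitrone to an alkene each time.

Same in both the 3-chlorophenyl member and the 2-fluorophenyl member: the alkene partner `[CH:9]1=[CH:1]C1`, a three-membered ring with a double bond between C1 and C9 and a methylene carbon bonded to both. The other molecule on the left-hand side is the nitrone. N4 carries a methyl group and a formal plus charge, O2 carries a formal minus charge, and N4 is double-bonded to C7, which holds one hydrogen and the aryl group. The right-hand side is one bicyclic molecule with no formal charges: a five-membered ring of N4, O2, C9, C1 and C7, sharing the C1-C9 edge with the three-membered ring.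

Two bonds form, C7-C1 and O2-C9. C7-N4 drops to a single bond, and C1-C9 drops to a single bond, so both drawn double bonds are gone.

The changed group is the aryl group on C7: 3-chlorophenyl in one member, 2-fluorophenyl in the other. C7 is itself an atom whose bonds change, and the aryl group sits directly on it on both sides. The halogen is further off. Chlorine stands two ring positions away from the ring carbon bonded to C7; fluorine stands on the ring carbon right next to that one.

Structures are not part of the comparison: reactants and products are those optimised at B3LYP-D3(BJ)/def2-SVP for both levels; reaction energies are ranked with their signs, the more negative being the lower, and not ranked at 1.0 kcal/mol or less apart; one definition serves both members: right-hand side less left-hand side, taken between the separate, relaxed molecules of the two sides; only the level changes; the reaction energies stay electronic and in the gas phase.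

Taken at B3LYP-D3(BJ)/def2-SVP, the reaction energy is -49.3 kcal/mol in the 3-chlorophenyl member's case and -47.7 kcal/mol in the 2-fluorophenyl member's: the 3-chlorophenyl member is lower in reaction energy by 1.6 kcal/mol.

For the reaction energy at ωB97M-V/def2-TZVP the calculation returns -54.8 kcal/mol for the 3-chlorophenyl member and -53.8 kcal/mol for the 2-fluorophenyl member; neither is named as the lower, since 1.0 kcal/mol is too close to call.

Subtracting the 3-chlorophenyl member's reaction energy from the 2-fluorophenyl member's gives the energy of a formal exchange: the 2-fluorophenyl member's reaction forwards, the 3-chlorophenyl member's backwards.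

As the level changes, the 3-chlorophenyl member's reaction energy shifts by -5.5 kcal/mol, the 2-fluorophenyl member's by -6.1 kcal/mol; the difference reads +1.6 kcal/mol at B3LYP-D3(BJ)/def2-SVP and +1.0 kcal/mol at ωB97M-V/def2-TZVP and so changes by 0.6 kcal/mol.

In this class, where 278 pairs of 342 reactions are counted, one reaction energy shifts by 3.6 kcal/mol and a pair's difference by 0.8 kcal/mol (median sizes); in eight pairs out of ten the difference changes by 1.7 kcal/mol at most; a lower member can be named at B3LYP-D3(BJ)/def2-SVP in 191 pairs: at ωB97M-V/def2-TZVP the same member is lower in 161, the other in 1, and the call is too close in 29; this pair was itself counted.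

In the case of one more pair from this class, take the difference at ωB97M-V/def2-TZVP to be its value at B3LYP-D3(BJ)/def2-SVP: within 1.7 kcal/mol of that value eight times out of ten; of the 191 ranked pairs the ranking survives in 161; for a single reaction energy the median shift is 3.6 kcal/mol, two times the difference's 0.8 kcal/mol or more; whether either level is right in itself, these counts do not say.

Carried over unchanged, this pair's difference would be off by 0.6 kcal/mol, within the 1.7 kcal/mol allowed; the ranking that can be given at B3LYP-D3(BJ)/def2-SVP, with the 3-chlorophenyl member lower, is too close to call at ωB97M-V/def2-TZVP.

How often such an estimate holds was counted on some computed cases of the class; for further cases it may hold less often.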